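The bonds to be made and broken are read from the reaction as drawn, `CS[C:1]([O:4][CH2:7][C:6]([Si](C)(C)C)=[CH2:5])=[S:8]>>CS[C:1](=[O:4])[S:8][CH2:5][C:6]([Si](C)(C)C)=[CH2:7]`: S8-C5 is the new bond and O4-C7 is the bond that is lost. The step drawn here, read from left to right, is a [3,3] rearrangement of an O-allylic thiono compound to the S-allylic thiolo compound, drawn as one step. On the left stands `[CH2:5]=[C:6]([CH2:7][O:4][C:1](=[S:8])SC)[Si](C)(C)C`, a dithiocarbonate whose central carbon C1 is bonded to three heteroatoms: a sulfur that bears a methyl group, the singly bonded oxygen O4 and the doubly bonded sulfur S8. O4 links C1 to the methylene carbon C7, and C7 is joined to C6, which carries a trimethylsilyl group and a double bond to the terminal methylene carbon C5. On the right stands `[CH2:7]=[C:6]([CH2:5][S:8][C:1](=[O:4])SC)[Si](C)(C)C`, an isomer of that molecule and again a dithiocarbonate: S8 links C1 to the methylene carbon C5, and C7 is the terminal methylene carbon. C1-O4 rises to a double bond, S8-C1 drops to a single bond, C7-C6 rises to a double bond and C6-C5 drops to a single bond. C1 is a thiocarbonyl carbon on the left and a carbonyl carbon on the right. A reaction energy is the difference between the reactant and the product, each at its lowest located minimum; one set of geometries, optimised at B3LYP-D3(BJ)/def2-SVP, serves both levels; the comparison is of electronic energies in the gas phase. For this step the calculation gives a reaction energy of -12.2 kcal/mol at B3LYP-D3(BJ)/def2-SVP and of -13.2 kcal/mol at ωB97M-V/def2-TZVP; the shift is -1.0 kcal/mol. Among the 344 steps counted for this class, the median shift is -1.3 kcal/mol, with eight of ten between -1.9 kcal/mol and -0.8 kcal/mol; this step, one of those counted, lies inside that span. With a further step of this class in hand, take 1.3 kcal/mol off its reaction energy at B3LYP-D3(BJ)/def2-SVP to estimate the one at ωB97M-V/def2-TZVP, allowing 0.6 kcal/mol, as far as that span reaches from the median; what the margin covers is the shift's spread among the counted steps, not the error of either level. For this step the rule yields -12.2 kcal/mol less 1.3 kcal/mol, that is -13.5 kcal/mol, where ωB97M-V/def2-TZVP gives -13.2 kcal/mol, 0.3 kcal/mol away, inside the margin.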